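Read as drawn, the diene `[CH2:3]=[CH:6]/[CH:5]=[CH:9]/[N+](=O)[O-]` carries a nitro group on C9, one terminus of its four-carbon chain, while the other terminus, C3, is an unsubstituted methylene end. The partner `O=C1[CH:1]=[CH:4]CO1` is a five-membered lactone whose ring double bond joins C1, bonded to the carbonyl carbon, and C4, bonded to the ring methylene next to oxygen. In the product `O=C1OC[C@H:4]2[C@@H:1]1[CH2:3][CH:6]=[CH:5][C@@H:9]2[N+](=O)[O-]` C3-C1 forms and C9-C4 forms. The nitro-bearing carbon thus ends up beside the methylene side of the lactone. C6-C5 rises to a double bond, while C3-C6, C5-C9 and C1-C4 drop to single bonds. The reacting atoms make a ring of six at the saddle point, and the approach treated is the exo one.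

From the structures the forecaster reasoned that the nitro group pulls electron density out of the diene. It reasoned that the conjugated ester does likewise for the lactone double bond. Two such partners should be poorly paired, so the forecaster expected a wide frontier gap and a barrier above that of an activated pair. For the reaction energy the forecaster argued that trading two pi bonds for two sigma bonds should release much energy. It thought that the fused bicycle and the lost conjugation of the nitro group would take some of that back.

As to convention, the level is ωB97M-V/def2-TZVP//B3LYP-D3(BJ)/def2-SVP in the gas phase and the energies are given in electronic energy, unless something else is named; a barrier is counted from the separated molecules. On that footing the calculation gives a 19.1 kcal/mol barrier in electronic energy above the separated molecules at ωB97M-V/def2-TZVP//B3LYP-D3(BJ)/def2-SVP in the gas phase. Concerning the height of the saddle point, the blind forecast of 24.0 kcal/mol for the barrier in electronic energy above the separated molecules at ωB97M-V/def2-TZVP//B3LYP-D3(BJ)/def2-SVP in the gas phase was 4.9 kcal/mol too high. The two sides are separated by a reaction energy of -43.8 kcal/mol in electronic energy between the separate, relaxed molecules of the two sides at ωB97M-V/def2-TZVP//B3LYP-D3(BJ)/def2-SVP in the gas phase. The blind forecast of -31.0 kcal/mol for the reaction energy in electronic energy between the separate, relaxed molecules of the two sides at ωB97M-V/def2-TZVP//B3LYP-D3(BJ)/def2-SVP in the gas phase was 12.8 kcal/mol too high.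

The same saddle point can be quoted in other kinds of energy. With vibrational zero-point terms included one obtains a 21.1 kcal/mol barrier in electronic energy with zero-point energy above the separated molecules at ωB97M-V/def2-TZVP//B3LYP-D3(BJ)/def2-SVP in the gas phase. The enthalpy of activation is the difference in enthalpy between the transition state and the chosen starting point, thermal contributions included. Here it amounts to a 20.2 kcal/mol barrier in enthalpy above the separated molecules at ωB97M-V/def2-TZVP//B3LYP-D3(BJ)/def2-SVP in the gas phase. The next kind along is a 34.7 kcal/mol barrier in free energy (harmonic, 1 atm) above the separated molecules at ωB97M-V/def2-TZVP//B3LYP-D3(BJ)/def2-SVP in the gas phase. A different handling of the low modes yields a 35.1 kcal/mol barrier in free energy (low modes after Grimme, 1 atm) above the separated molecules at ωB97M-V/def2-TZVP//B3LYP-D3(BJ)/def2-SVP in the gas phase, and a change of standard state leaves a 33.2 kcal/mol barrier in free energy (low modes after Grimme, 1 M) above the separated molecules at ωB97M-V/def2-TZVP//B3LYP-D3(BJ)/def2-SVP in the gas phase.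

There remains the starting point of the count. The two partners form a complex ahead of the saddle point, and from it the climb is a 24.9 kcal/mol barrier in electronic energy above the complex of the two partners at ωB97M-V/def2-TZVP//B3LYP-D3(BJ)/def2-SVP in the gas phase. In free energy the corresponding figure is a 29.3 kcal/mol barrier in free energy (harmonic, 1 atm) above the complex of the two partners at ωB97M-V/def2-TZVP//B3LYP-D3(BJ)/def2-SVP in the gas phase.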